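`C[C@@H]1C[C@:1]2(C)[N:3]=[N:8][C@H:6]1[N:7]=[N:5]2>>C[C@@H]1C[C:1](C)=[N:3][N:8]=[CH:6]1.[N:7]#[N:5]`

`C[C@@:1]12C[C@@H](C(F)(F)C(F)(F)F)[C@@H:6]([N:8]=[N:3]1)[N:7]=[N:5]2>>C[C:1]1=[N:3][N:8]=[CH:6][C@H](C(F)(F)C(F)(F)F)C1.[N:7]#[N:5]`

The two reactions shown share their class: either one, taken from left to right as drawn, is a retro-Diels-Alder loss of dinitrogen from the bridged adduct of an azine and an alkene or allene.

The same bridged skeleton stands on the left-hand side of the methyl member and of the pentafluoroethyl member: one bicyclic molecule with three bridges of two atoms each between two bridgehead carbons. These bridgeheads are C1 and C6. The bridge of N8 and N3 and the bridge of N5 and N7 each hold a nitrogen-nitrogen double bond, and the third bridge consists of a methylene carbon bonded to C1 and a methine carbon bonded to C6. C1 also bears a methyl group in both members. The right-hand side of each member holds two molecules: dinitrogen and a monocyclic product. The ring of this product is six-membered, with two nitrogens and four carbons. The dinitrogen consists of N5 and N7. In both members the bonds C1-N5 and N7-C6 are gone. N5-N7 rises to a triple bond, C1-N3 and C6-N8 each rise to a double bond, and N8-N3 drops to a single bond. The one changed group stands on the methine carbon: a methyl group in the methyl member, a pentafluoroethyl group in the pentafluoroethyl member. On the left-hand side this carbon is bonded to the bridgehead C6, and the group thus sits next to an atom whose bonds change. On the right-hand side the group stands on the ring carbon next to C6, which now carries the double bond to N8. The methylene carbon lies between this ring carbon and C1.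

Structures are not part of the comparison: reactants and products are those optimised at B3LYP-D3(BJ)/def2-SVP for both levels; two reaction energies within 1.0 kcal/mol of each other are too close to call; otherwise the more negative one is named as the lower; both reaction energies are defined alike: the difference between the separate, relaxed molecules of the two sides, with the left-hand side subtracted; gas phase and electronic energy are common to the four reaction energies. At B3LYP-D3(BJ)/def2-SVP the reaction energy of the methyl member is -32.2 kcal/mol and that of the pentafluoroethyl member -33.7 kcal/mol; the two differ by 1.5 kcal/mol, with the pentafluoroethyl member the lower. The methyl member has a reaction energy of -35.6 kcal/mol at ωB97M-V/def2-TZVP, the pentafluoroethyl member one of -37.0 kcal/mol: a difference of 1.4 kcal/mol, and the pentafluoroethyl member lies lower. The pentafluoroethyl member's reaction energy less the methyl member's equals the energy of an exchange on paper, in which the pentafluoroethyl member's reaction runs forwards and the methyl member's backwards. The step from B3LYP-D3(BJ)/def2-SVP to ωB97M-V/def2-TZVP changes the reaction energy of the methyl member by -3.4 kcal/mol and that of the pentafluoroethyl member by -3.3 kcal/mol; the difference was -1.5 kcal/mol and becomes -1.4 kcal/mol: a change of 0.1 kcal/mol. In this class, where 416 pairs of 385 reactions are counted, by size, reaction energies shift by 3.1 kcal/mol in the median and differences change by 0.2 kcal/mol; eight in ten differences change by no more than 0.5 kcal/mol; ranking is possible at B3LYP-D3(BJ)/def2-SVP for 191 pairs: at ωB97M-V/def2-TZVP the ranking comes out the same in 168, opposite in none, too close to call in 23; this pair is one of the pairs counted for the class. In the case of one more pair from this class, take the difference at ωB97M-V/def2-TZVP to be its value at B3LYP-D3(BJ)/def2-SVP: within 0.5 kcal/mol of that value eight times out of ten; the ranking is kept in 168 of 191 ranked pairs; one reaction energy alone shifts by 3.1 kcal/mol in the median, at least double the 0.2 kcal/mol of a difference; what is measured is the change of level, not the error of either level. Held against that rule, this pair's difference changes by 0.1 kcal/mol, within the rule's 0.5 kcal/mol; the pentafluoroethyl member stays the lower member, at B3LYP-D3(BJ)/def2-SVP and at ωB97M-V/def2-TZVP.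

How often such an estimate holds was counted on some computed cases of the class; for further cases it may hold less often.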